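The question is how far, and which way, the barrier of this step is corrected, and what margin belongs on a further step of its class. The structures as drawn, `C[C:6]#[N+:8][N-:7]/[CH:2]=[N:9]/c1cccc(C#N)c1>>C[c:6]1[n:8][n:7][cH:2][n:9]1-c1cccc(C#N)c1`, put a methyl group on C6 and, on N9, a phenyl ring with a cyano group meta to that nitrogen. As drawn, from left to right, this step is a ring closure of an N-imidoyl nitrile imine to a 4H-1,2,4-triazole. The reactant is an open chain of five atoms, running C6, N8, N7, C2, N9. C6 carries a triple bond to N8, and N8 bears the formal positive charge. N7 bears the formal negative charge and holds a single bond to C2. C2 carries the one hydrogen of the chain and a double bond to N9. C6-N9 forms and closes a five-membered ring. C6-N8 drops to a double bond, C2-N9 drops to a single bond, and N7-C2 rises to a double bond. The product carries no formal charge; C6 now bears two ring bonds and the methyl group, and N9 bears two ring bonds and the aryl group. Measured from the reactant at its lowest located minimum, the two barriers share one level, B3LYP-D3(BJ)/def2-SVP in the gas phase, which also gave geometries and harmonic frequencies; in this class one molecule passes through the saddle point. The energy that vibrations keep at absolute zero, the zero-point energy, differs between starting point and saddle point: that difference is added to the electronic barrier. This step's barrier goes from 6.4 kcal/mol in electronic energy to 5.9 kcal/mol with zero-point energy: by -0.5 kcal/mol. The class is counted over 65 steps: their median correction is -0.5 kcal/mol, and four in five of them fall between -0.6 kcal/mol and -0.4 kcal/mol; the step told here lies inside that range. On a further step of the class take 0.5 kcal/mol off the electronic barrier and keep a margin of 0.1 kcal/mol: that held in at least four of five counted steps. Applied here the rule yields 5.9 kcal/mol, the calculation 5.9 kcal/mol; that leaves 0.0 kcal/mol, which is inside the margin.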